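How high is the barrier of the step `[N-:7]=[N+:3]=[O:2].CC[C:6]1=[CH:8]CCCC1>>CC[C@:6]12CCCC[C@H:8]1[N:7]=[N:3][O:2]2`, and what does its transition state look like?

The forecaster saw only the structures, the bonds that change, the level, the medium and what was asked; it saw no number of the calculation. The step drawn here, read from left to right, is a 1,3-dipolar cycloaddition of nitrous oxide to an alkene. Partner A is `[N-:7]=[N+:3]=[O:2]`, which bears O2, N3 and N7, and partner B is `CC[C:6]1=[CH:8]CCCC1`, which bears C6 and C8. On the drawn structures, N7 is the terminal nitrogen of partner A, O2 is its other end and N3 stands in the middle. In partner B, C6 carries the ethyl group and belongs to a six-membered ring, and the double bond joins it to C8, which bears one hydrogen. Two bonds form, O2-C6 and N7-C8, and a new five-membered ring closes. C6-C8 drops to a single bond. O2-N3 drops to a single bond as well. The product is bicyclic, with its two rings sharing C6-C8.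

The forecaster reasoned that the filled orbital of the alkene would interact chiefly with the empty orbital of the dipole. It expected that empty orbital to be largest on N7, so N7-C8 should be the shorter of the two new bonds at the transition state. The forecaster reasoned that the ethyl group on C6 would hinder the approach of O2, and it expected O2-C6 to stay considerably longer. The forecaster judged this dipole sluggish, and it expected the loss of its linear shape to cost energy. It argued that the trisubstituted alkene should lower the barrier somewhat. The forecaster expected a bent dipole and partly pyramidalized carbons at the transition state, so it concluded that the transition state would be central.

For the energies, unless the sentence names something else, read every energy as electronic energy at M06-2X/def2-TZVP on geometries from B3LYP-D3(BJ)/def2-SVP in the gas phase and every barrier as measured from the complex of the two partners. The step as a whole comes with a reaction energy of -6.7 kcal/mol between the minima at the two ends of the path, in electronic energy at M06-2X/def2-TZVP//B3LYP-D3(BJ)/def2-SVP in the gas phase. Along the path the bonds change in one stage. The climb to the transition state comes out as a barrier of 35.4 kcal/mol above the complex of the two partners, in electronic energy at M06-2X/def2-TZVP//B3LYP-D3(BJ)/def2-SVP in the gas phase. The blind forecast of 27.0 kcal/mol for the barrier in electronic energy above the complex of the two partners at M06-2X/def2-TZVP//B3LYP-D3(BJ)/def2-SVP in the gas phase lies 8.4 kcal/mol under the calculated value.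

Now the geometry of the transition state. The optimised structure has O2-C6 measuring 2.12 Å at the transition state. The forecast of 2.45 Å for O2-C6 is 0.33 Å longer than the calculated value. On the nitrogen side, the computed structure has N7-C8 measuring 2.01 Å. The forecast of 2.00 Å for N7-C8 is 0.01 Å shorter than the calculated value and counts as a hit. In the bicyclic product the two new bonds show O2-C6 measuring 1.46 Å at the product end of the path and N7-C8 measuring 1.48 Å.

For what comes next, by bond order is meant the Wiberg bond order in the IAO basis, by charge the IAO charge, at B3LYP-D3(BJ)/def2-SVP. Between the partners, partner A has taken up 0.22 e of charge at the transition state, and partner B has given up 0.22 e of charge at the transition state. How far have the bonds come at the transition state? The two new bonds show O2-C6 with a bond order of 0.30 at the transition state and N7-C8 with a bond order of 0.45. The bonds already present in the partners stand as O2-N3 with a bond order of 1.37, C6-C8 with a bond order of 1.42 and N7-N3 with a bond order of 2.07. O2-C6 has covered 34% of the way to its product bond order, and N7-C8 has covered 47% of the way to its product bond order. On average the two forming bonds stand at 40% of their change in bond order, and the calculation assigns the step a synchronicity of 0.84 at the transition state. The blind forecast that the transition state would be central holds: the transition state is central.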